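`O=[C:1]1[CH2:5][C@:8](c2ccccc2)(c2ccoc2)[O:9]1`

Two rings sit on C8 of the reactant `O=[C:1]1[CH2:5][C@:8](c2ccccc2)(c2ccoc2)[O:9]1`: a phenyl ring and a furan ring, the furan bonded through a carbon that has no bond to its own ring oxygen. C8 also carries the oxygen O9 and the methylene carbon C5, and these four different groups make it a stereocentre, drawn with one definite configuration. Next to C5 stands the carbonyl carbon C1, which holds an exocyclic oxygen and is bonded to O9. Besides the phenyl and furan rings, the reactant has one ring, and that ring has four members. The step as drawn is `O=[C:1]1[CH2:5][C@:8](c2ccccc2)(c2ccoc2)[O:9]1>>O=[C:1]=[O:9].c1ccc([C:8](c2ccoc2)=[CH2:5])cc1`. The step drawn here, read from left to right, is a loss of carbon dioxide from a beta-lactone ([2+2] cycloreversion to an alkene). The product side holds two separate molecules. One is `O=[C:1]=[O:9]`, in which C1 is double-bonded to O9 and to the former carbonyl oxygen. The other is the alkene `[CH2:5]=[C:8](c1ccccc1)c1ccoc1`, in which C5 is a terminal methylene and C8 carries the phenyl and furan rings. Two bonds of the ring break: C1-C5, between the carbonyl carbon and the methylene carbon, and C8-O9, between the ring oxygen and the carbon bearing the two rings. C5-C8 rises to a double bond, and this new double bond stands directly beside both rings. O9-C1 also rises to a double bond. C8 has three neighbours in the alkene, and its stereocentre is gone. Each reaction energy is taken between the separate, relaxed molecules of the two sides; only the level of the energy changes: the geometries are those of B3LYP-D3(BJ)/def2-SVP; the comparison is of electronic energies in the gas phase. From M06-2X/def2-TZVP to ωB97M-V/def2-TZVP this step's reaction energy goes from -12.3 kcal/mol to -9.7 kcal/mol; that is a shift of +2.6 kcal/mol. For this class (172 counted steps), the median shift is +1.9 kcal/mol and eight of ten fall between +1.2 kcal/mol and +2.3 kcal/mol; this step is among those counted and lies over that span. For a further step in this class, the class's rule gives its reaction energy at ωB97M-V/def2-TZVP as the one at M06-2X/def2-TZVP plus 1.9 kcal/mol, usually to within 0.7 kcal/mol, that span's farthest reach from its median; the margin tells how well the one level can stand in for the other in this class, not how accurate either is. On this step: -12.3 kcal/mol plus 1.9 kcal/mol gives -10.4 kcal/mol, against -9.7 kcal/mol at ωB97M-V/def2-TZVP, 0.7 kcal/mol away, inside the margin; since the margin is the span's longer side, a step beyond the end nearer the median can still lie inside it.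

How often such an estimate holds was counted on some computed cases of the class; for further cases it may hold less often.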